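`COC[N:4]=[N+:7]=[N-:1].C/[CH:6]=[CH:5]\[N+](=O)[O-]`

The bonds of this step change inside a ring of five atoms at the saddle point, made up of N4, N7, N1, C5 and C6, in the reaction `COC[N:4]=[N+:7]=[N-:1].C/[CH:6]=[CH:5]\[N+](=O)[O-]>>COC[N:4]1[N:7]=[N:1][C@H:5]([N+](=O)[O-])[C@@H:6]1C`. The step drawn here, read from left to right, is a 1,3-dipolar cycloaddition of an azide to an alkene. In the azide `COC[N:4]=[N+:7]=[N-:1]`, N4 carries the methoxymethyl group, N1 is the terminal nitrogen and N7 lies between them. In the alkene `C/[CH:6]=[CH:5]\[N+](=O)[O-]`, C5 carries the nitro group and C6 carries the methyl group. Two bonds form, N4-C6 and N1-C5. N4-N7 drops to a single bond. C6-C5 drops to a single bond as well.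

The saddle point and the minima on both sides were optimised at B3LYP-D3(BJ)/def2-SVP, and each other level in this discussion is a single point on those geometries. How high is the barrier, how much energy does the step release, and how far do these two numbers differ from one level to another? The level is B3LYP-D3(BJ)/def2-SVP in the gas phase and the energies are given in electronic energy, unless something else is named; a barrier is counted from the separated molecules. The calculation gives a barrier in electronic energy above the separated molecules at B3LYP-D3(BJ)/def2-SVP in the gas phase that comes to 10.3 kcal/mol. The step also has a reaction energy of -29.3 kcal/mol in electronic energy between the separate, relaxed molecules of the two sides at B3LYP-D3(BJ)/def2-SVP in the gas phase.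

What do the single points give? The opening case removes the dispersion term. The step then shows a barrier in electronic energy above the separated molecules at B3LYP/def2-SVP//B3LYP-D3(BJ)/def2-SVP in the gas phase that comes to 19.0 kcal/mol. Its energy balance is a reaction energy of -21.0 kcal/mol in electronic energy between the separate, relaxed molecules of the two sides at B3LYP/def2-SVP//B3LYP-D3(BJ)/def2-SVP in the gas phase. At B3LYP-D3(BJ)/def2-SVP, in electronic energy, the D3(BJ) dispersion term lowers the barrier, counted from the separated molecules, by 8.7 kcal/mol.

The next case restores the dispersion term and changes the basis set. Here the step shows a barrier in electronic energy above the separated molecules at B3LYP-D3(BJ)/def2-TZVP//B3LYP-D3(BJ)/def2-SVP in the gas phase that comes to 15.6 kcal/mol. Its energy balance is a reaction energy of -21.0 kcal/mol in electronic energy between the separate, relaxed molecules of the two sides at B3LYP-D3(BJ)/def2-TZVP//B3LYP-D3(BJ)/def2-SVP in the gas phase. Set against B3LYP-D3(BJ)/def2-SVP, B3LYP-D3(BJ)/def2-TZVP//B3LYP-D3(BJ)/def2-SVP raises the barrier, counted from the separated molecules, by 5.3 kcal/mol, both in electronic energy in the gas phase.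

Another functional enters next, on the basis set of the optimisation. The step now shows a barrier in electronic energy above the separated molecules at PBE0-D3(BJ)/def2-SVP//B3LYP-D3(BJ)/def2-SVP in the gas phase that comes to 10.2 kcal/mol. Its energy balance is a reaction energy of -36.8 kcal/mol in electronic energy between the separate, relaxed molecules of the two sides at PBE0-D3(BJ)/def2-SVP//B3LYP-D3(BJ)/def2-SVP in the gas phase. Set against B3LYP-D3(BJ)/def2-SVP, PBE0-D3(BJ)/def2-SVP//B3LYP-D3(BJ)/def2-SVP moves the barrier, counted from the separated molecules, by 0.1 kcal/mol, which counts as about the same, both in electronic energy in the gas phase.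

Two levels remain, sharing one functional and differing in basis set. With the one, the step shows a barrier in electronic energy above the separated molecules at M06-2X/6-311+G(d,p)//B3LYP-D3(BJ)/def2-SVP in the gas phase that comes to 15.0 kcal/mol. Its energy balance is a reaction energy of -32.7 kcal/mol in electronic energy between the separate, relaxed molecules of the two sides at M06-2X/6-311+G(d,p)//B3LYP-D3(BJ)/def2-SVP in the gas phase. Set against B3LYP-D3(BJ)/def2-SVP, M06-2X/6-311+G(d,p)//B3LYP-D3(BJ)/def2-SVP raises the barrier, counted from the separated molecules, by 4.7 kcal/mol, both in electronic energy in the gas phase. With the other, the step shows a barrier in electronic energy above the separated molecules at M06-2X/def2-TZVP//B3LYP-D3(BJ)/def2-SVP in the gas phase that comes to 18.9 kcal/mol. Its energy balance is a reaction energy of -28.3 kcal/mol in electronic energy between the separate, relaxed molecules of the two sides at M06-2X/def2-TZVP//B3LYP-D3(BJ)/def2-SVP in the gas phase. Set against B3LYP-D3(BJ)/def2-SVP, M06-2X/def2-TZVP//B3LYP-D3(BJ)/def2-SVP raises the barrier, counted from the separated molecules, by 8.6 kcal/mol, both in electronic energy in the gas phase.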